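Question: for the addition of `[CH:7]1=[CH:5]C2([CH:3]=[CH:1]1)CC2` to `C/[CH:6]=[CH:4]/C=O`, how high is the barrier, how long are the two forming bonds at the transition state, and where along the path does that transition state lie?

The forecaster could see the drawn structures, the list of bonds that change, and the level and medium asked for. It could see no energy, no length and no bond order from the calculation. To name the molecules, partner A is `[CH:7]1=[CH:5]C2([CH:3]=[CH:1]1)CC2`, which bears C1, C3, C5 and C7, and partner B is `C/[CH:6]=[CH:4]/C=O`, which bears C4 and C6. In partner A the four labelled carbons make up the diene part of a five-membered ring, and the fifth ring carbon is shared with a three-membered ring. In partner B the carbon C6 bears a methyl group and the carbon C4 bears the aldehyde group. C5-C6 forms and C3-C4 forms, so a ring of six reacting atoms closes. The whole change reads `C1CC12[CH:5]=[CH:7][CH:1]=[CH:3]2.C/[CH:6]=[CH:4]/C=O>>C[C@H:6]1[C@H:5]2C3(CC3)[C@H:3]([CH:1]=[CH:7]2)[C@@H:4]1C=O`.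

The forecaster reasoned that the three-membered ring would leave the diene's electronics mostly alone. It reasoned that the diene should therefore behave as a reactive cyclic diene locked in the shape needed for ring closure. The forecaster thought that the aldehyde group would make the alkene of the other molecule a good match, which should bring the barrier down against an unactivated alkene. The forecaster held that the methyl group on C6 would slow the reaction somewhat against the aldehyde that has no such group. On the lengths, the forecaster argued that C6 should carry the larger weight in the accepting orbital of the aldehyde, so that C5-C6 was expected to be the shorter and C3-C4 the longer of the two. The forecaster thought that the methyl group would draw the two lengths toward each other, so that the difference was expected to stay moderate. The forecaster judged that both bonds would still be long at the saddle point and the diene only mildly distorted, so that an early transition state was expected.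

Now the calculation, geometry before energy. The endo saddle point, with the aldehyde's carbonyl group s-cis to the reacting double bond beside it, has a single imaginary frequency of 476i cm-1, and along the path the bonds change in one stage. The calculation gives lengths of 2.00 Å for C5-C6 and 2.51 Å for C3-C4 at the transition state. For what these lengths mean in bonding terms, bond orders are Wiberg bond orders in the IAO basis and charges are IAO charges, at B3LYP-D3(BJ)/def2-SVP. By that count the bond order of C5-C6 at the transition state, 0.51, is larger than that of C3-C4, 0.25. In terms of progress, C5-C6 has covered 53% of the way to its product bond order at the transition state, while C3-C4 has covered 26% of the way to its product bond order. In the motion across the saddle point, C5-C6 makes up 83% of the stretching of the two forming bonds in the imaginary mode. The orbital energies of the separate molecules can be set beside this: the gap from the HOMO of partner A to the LUMO of partner B at B3LYP-D3(BJ)/def2-SVP, 4.1 eV, is smaller than the gap from the HOMO of partner B to the LUMO of partner A at B3LYP-D3(BJ)/def2-SVP, 6.3 eV.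

The question of height needs a convention: what follows is electronic energy at ωB97M-V/def2-TZVP on geometries from B3LYP-D3(BJ)/def2-SVP in the gas phase wherever nothing else is named, with each barrier counted from the separated molecules. The calculation gives a barrier of 18.0 kcal/mol in electronic energy above the separated molecules at ωB97M-V/def2-TZVP//B3LYP-D3(BJ)/def2-SVP in the gas phase. The product side comes with a reaction energy of -22.4 kcal/mol in electronic energy between the separate, relaxed molecules of the two sides at ωB97M-V/def2-TZVP//B3LYP-D3(BJ)/def2-SVP in the gas phase. How the height depends on the functional can be read from one geometry: the same saddle point gives a barrier in electronic energy above the separated molecules in the gas phase of 12.2 kcal/mol at B3LYP-D3(BJ)/def2-SVP, 15.0 kcal/mol at M06-2X/def2-SVP, 13.3 kcal/mol at PBE0-D3(BJ)/def2-TZVP, 19.5 kcal/mol at ωB97X-D/def2-TZVP and 18.0 kcal/mol at ωB97M-V/def2-TZVP.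

The verdicts go item by item. On the height: the blind forecast of 19.0 kcal/mol for the barrier in electronic energy above the separated molecules at ωB97M-V/def2-TZVP//B3LYP-D3(BJ)/def2-SVP in the gas phase came out 1.0 kcal/mol too high, which counts as a hit. On the bond to the methyl-bearing carbon: the blind forecast of 2.22 Å for C5-C6 at the transition state came out 0.22 Å too long. On the bond to the aldehyde-bearing carbon: the forecast of 2.40 Å for C3-C4 came out 0.11 Å too short, which counts as a hit. On the place of the saddle point along the path: the blind forecast that the transition state would be early holds: the transition state is early.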